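The methylthio member is drawn as `Fc1ccccc1[C:6]#[N+:9][S-:3].CS[CH:7]=[CH2:4]>>CS[C@H:7]1[S:3][N:9]=[C:6](c2ccccc2F)[CH2:4]1`, and the methyl member as `Fc1ccccc1[C:6]#[N+:9][S-:3].C[CH:7]=[CH2:4]>>C[C@H:7]1[S:3][N:9]=[C:6](c2ccccc2F)[CH2:4]1`.

The two reactions drawn here belong to one class: read from left to right, each is a 1,3-dipolar cycloaddition of a nitrile sulfide to an alkene.

The two structures differ at one place: the group on C7 of the alkene is methylthio in the methylthio member and methyl in the methyl member. The rest of the drawing is common to both. In the nitrile sulfide, C6 is triple-bonded to N9 and N9 is bonded to S3, with a formal positive charge on N9 and a formal negative charge on S3. C6 also carries a phenyl ring with a fluorine on the ring carbon next to the point of attachment. The alkene has a C4-C7 double bond, in which C4 is an unsubstituted methylene end and C7 bears one hydrogen and the varied group. Two bonds form in each reaction, C6-C4 and S3-C7, and none breaks. C4-C7 drops to a single bond, and C6-N9 goes from a triple bond to a double bond. The varied group sits directly on C7, an atom that gains a bond, the new one to S3. Each product is a neutral five-membered ring of one sulfur, one nitrogen and three carbons. Its atoms run S3, N9, C6, C4, C7 and back to S3; the fluorophenyl ring stays on C6 and the varied group on C7, which is drawn with one configuration.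

Gaps of 1.0 kcal/mol or less are left uncalled; the numbers compared are barriers at B3LYP-D3(BJ)/def2-SVP in the gas phase; both members' barriers are counted from the separated molecules; no structure is optimised anew for the other kind of energy: geometries and harmonic frequencies are those of B3LYP-D3(BJ)/def2-SVP; to get the zero-point-corrected energy, the harmonic vibrations' zero-point energy is added to the electronic energy.

In electronic energy the calculation gives 4.5 kcal/mol for the methylthio member and 5.4 kcal/mol for the methyl member; at 0.9 kcal/mol apart the two are too close to call.

In the zero-point-corrected energy the barrier is 5.3 kcal/mol for the methylthio member and 6.4 kcal/mol for the methyl member: the methylthio member has the lower barrier, by 1.1 kcal/mol.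

The change from electronic energy to the zero-point-corrected energy moves the methylthio member's barrier by +0.8 kcal/mol and the methyl member's by +1.0 kcal/mol; the methyl member's barrier less the methylthio member's makes a gap of +0.9 kcal/mol before the change and of +1.1 kcal/mol after, a move of 0.2 kcal/mol.

Taking the counted pairs of the class together, 522 pairs of 364 reactions, a gap moves by 0.1 kcal/mol in the median where a barrier moves by 1.1 kcal/mol (sizes alone), and by 0.3 kcal/mol or less in eight pairs of ten; the order that is called in electronic energy, in 284 pairs, stands in the zero-point-corrected energy in 270, is turned round in none and is too close to call in 14; the count takes in this pair too.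

As for a further pair of this class, the estimate of the gap in the zero-point-corrected energy is the gap in electronic energy, to within 0.3 kcal/mol in eight cases of ten; a single barrier is another matter: its median move, 1.1 kcal/mol, is at least twice the gap's, 0.1 kcal/mol; none of these numbers says how accurate the harmonic treatment is.

The gap of this pair moves by 0.2 kcal/mol, which lies within the 0.3 kcal/mol that covers eight cases of ten; too close to call in electronic energy, the pair's order is called in the zero-point-corrected energy: the methylthio member has the lower barrier.

How often such an estimate holds was counted on some computed cases of the class; for further cases it may hold less often.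

With the geometries unchanged, a better level, ωB97M-V/def2-TZVP, gives electronic barriers of 10.8 kcal/mol for the methylthio member and 9.6 kcal/mol for the methyl member. By those values the methyl member has the lower barrier. With zero-point energy, by the same corrections as above, they become 11.6 kcal/mol for the methylthio member and 10.6 kcal/mol for the methyl member, so there the two barriers are too close to rank.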